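Take the step `c1csc([C:3]#[N+:2][O-:5])c1.F[CH:1]=[CH2:7]>>F[C@H:1]1[C:3](c2cccs2)=[N:2][O:5][CH2:7]1`: which bonds change, what does the transition state look like, and how high is the barrier?

C3-C1 and O5-C7 have to form, and C1-C7 drops to a single bond. C3-N2 is drawn triple on the left and double on the right, and O5-N2 is drawn single on both sides. Nothing is drawn as breaking outright.

As drawn, from left to right, this step is a 1,3-dipolar cycloaddition of a nitrile oxide to an alkene.

Partner A is `[O-:5][N+:2]#[C:3]c1cccs1`, which bears N2, C3 and O5, and partner B is `[CH2:7]=[CH:1]F`, which bears C1 and C7. The two new bonds join the ends of partner A to the two carbons of partner B: C3 goes to C1, and O5 goes to C7. C3 carries the thiophene ring, C1 carries the fluorine, and C7 is a methylene end. The product is a five-membered ring holding one nitrogen, one oxygen and three carbons, with the thiophene ring and the fluorine on neighbouring carbons.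

The open questions run as follows. How far have the two new bonds come at the transition state? Which partner gives electrons, and what does it cost to bend each partner into shape? How high is the barrier, and where does the step end?

The optimised saddle point has C3-C1 at 2.15 Å and O5-C7 at 2.29 Å at the transition state. The path ends with a C3-C1 distance of 1.51 Å at the product end of the path and an O5-C7 distance of 1.44 Å.

By bond order is meant the Wiberg bond order in the IAO basis, by charge the IAO charge, at B3LYP-D3(BJ)/def2-SVP. Taking the new bonds one by one, C3-C1 stands at 33% of its change in bond order at the transition state, and O5-C7 stands at 26% of its change in bond order. On average the two forming bonds stand at 30% of their change in bond order, and the saddle point is early. The remaining bonds of the ring show a C3-N2 bond order of 2.01 at the transition state, a C1-C7 bond order of 1.61 and an O5-N2 bond order of 1.41.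

Which partner gives electrons? Partner A has taken up 0.03 e of charge at the transition state, and partner B has given up 0.03 e of charge at the transition state.

Bending the partners is the next matter, and that calls for energies. The level is ωB97M-V/def2-TZVP//B3LYP-D3(BJ)/def2-SVP in the gas phase, the energies are given in electronic energy and a barrier is counted from the complex of the two partners, unless something else is named. The electronic distortion energy of partner B at B3LYP-D3(BJ)/def2-SVP in the gas phase, 5.6 kcal/mol, is smaller than that of partner A, 20.8 kcal/mol. Set against that cost is an electronic interaction energy of -15.0 kcal/mol between the two distorted partners at the transition state at B3LYP-D3(BJ)/def2-SVP in the gas phase.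

How does the path run between its two ends? The path has a single stage. The calculation finds a barrier of 19.8 kcal/mol at ωB97M-V/def2-TZVP//B3LYP-D3(BJ)/def2-SVP in the gas phase, in electronic energy, above the complex of the two partners.

Where does the step end? It finishes with a reaction energy of -44.9 kcal/mol at ωB97M-V/def2-TZVP//B3LYP-D3(BJ)/def2-SVP in the gas phase, in electronic energy, between the minima at the two ends of the path.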